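Let us put the step on the board: `CC(=O)N1CCC(CCC(C)(C)O)([OH:5])CC1.CN(C)c1cc[n+:8]([C:6](C)=O)cc1.CC(C)C(=O)[O-:9]>>CC(=O)N1CCC(CCC(C)(C)O)([O:5][C:6](C)=O)CC1.CC(C)C(=O)[OH:9].CN(C)c1cc[n:8]cc1`. O5-C6 forms and H5-O9 forms; C6-N8 breaks and O5-H5 breaks.

In kind, the step is an acyl transfer from an acyl pyridinium ion to an alcohol, with a carboxylate taking the proton.

Now we look at what sits on these atoms. O5 is the oxygen of a hydroxyl group on the ring of the substrate, and H5 is its hydrogen. The carbon bearing O5 is also bonded to two ring carbons and a side chain, and it carries no hydrogen. That side chain holds a second hydroxyl group, on a carbon with two methyl groups, and this group stands unchanged in the product. The ring has six members, with an acetyl group on its nitrogen, and that acetyl group is unchanged as well. C6 is the carbonyl carbon of the acetyl group in the acetyl dimethylaminopyridinium, and it is bonded to N8, the ring nitrogen with the formal positive charge. A dimethylamino group stands on the ring carbon opposite N8. O9 is the oxygen of the isobutyrate that bears the formal negative charge.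

What do we want from the transition state? How long are O5-C6 and C6-N8 there? Where does H5 sit between O5 and O9, and does it belong to one of them or to both?

For scale, we have C6-N8 at 1.45 Å at the path's start and O5-H5 measuring 0.99 Å at the reactant end. Turning to the geometry our questions ask about, the optimised structure has lengths of 1.82 Å for O5-C6 and 1.10 Å for H5-O9 and 1.56 Å for C6-N8 and 1.35 Å for O5-H5 in the transition state. On the other side of the step we have an O5-C6 distance of 1.38 Å at the product end and H5-O9 measuring 0.98 Å in the path's last minimum.

Here Wiberg bond orders come from GFN2-xTB. What are the bond orders of the four reacting bonds? Around O5 we have O5-C6 with a bond order of 0.46 at the transition state and O5-H5 with a bond order of 0.25. Toward the acetyl dimethylaminopyridinium and the isobutyrate we have C6-N8 with a bond order of 0.77 and H5-O9 with a bond order of 0.57.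

How high is the climb, and what is the balance of the step?

Behind energies and structures stands the neural network potential OrbMol v2. The potential approximates ωB97M-V with def2-TZVPD. Every electronic energy holds a correction from a small network taught on related steps at the potential's target DFT level. The measure is gas-phase electronic energy, from the minimum at the start of the path; at the reactant end the molecules form a single complex. The calculation puts the step at an activation barrier of 16.4 kcal/mol. For the balance, we have an energy change of 0.7 kcal/mol from the first minimum to the last, the products staying together as one complex. Only one starting arrangement and conformer of the partners was followed. The electronic energies contain no zero-point energy, and a hydrogen moves in this step. The drawing leaves out a hydrogen bond from a hydroxyl hydrogen that stays on its atom to an oxygen (two bonds from O9), present at all three points. The path ends with the pyridine off the carbon, and a shallow adduct in between cannot be ruled out at the reference level.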